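`C[C:1]1=[CH:7][CH:3](O)[NH:4][NH:2]1`

Look at the ring of atoms in which the bonds change: C1, C7, C3, N4 and N2. At the saddle point these reacting atoms form a ring of five. The step itself is `C[C:1]1=[CH:7][CH:3](O)[NH:4][NH:2]1>>[H]/[N:4]=[NH+:2]\[C:1](C)=[CH:7]/[CH-:3]O`.

What do you read off the reactant `C[C:1]1=[CH:7][CH:3](O)[NH:4][NH:2]1`? C1 carries a methyl group and is drawn with a double bond to C7. C3 carries the hydroxyl group and is joined to N4. N4 and N2 each hold a hydrogen, and N2 leads back to C1.

What has to happen? C3-N4 breaks, and that opens the chain you see in the product `[H]/[N:4]=[NH+:2]\[C:1](C)=[CH:7]/[CH-:3]O`. There N4 and N2 are drawn with a double bond between them, N2 bears a formal positive charge and C3 a formal negative one. N4-N2 rises to a double bond. All the atoms stay in one molecule.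

Now you need energies, and an energy always belongs to a level. Here is the convention for this talk: barriers are counted from the minimum at the reactant end of the path; unless something else is named they are given in electronic energy, in the gas phase, at B3LYP-D3(BJ)/def2-SVP. The saddle point and the minima on both sides of it were optimised at that level. Every other level you will hear is a single point on those geometries.

Two questions are open. How does the barrier move when you go from the level of the geometries to each of the other three? And how high does the barrier stand at each of them?

Take the shifts to begin with, one level after another. You start with the closest relative in name: set against B3LYP-D3(BJ)/def2-SVP, B3LYP/def2-SVP//B3LYP-D3(BJ)/def2-SVP moves the barrier, counted from the minimum at the reactant end of the path, by 0.2 kcal/mol, which counts as about the same, both in electronic energy in the gas phase. What happens at the next level? The calculation gives a clear statement: set against B3LYP-D3(BJ)/def2-SVP, M06-2X/def2-TZVP//B3LYP-D3(BJ)/def2-SVP raises the barrier, counted from the minimum at the reactant end of the path, by 7.4 kcal/mol, both in electronic energy in the gas phase. And at the last level of the series? Here, set against B3LYP-D3(BJ)/def2-SVP, ωB97M-V/def2-TZVP//B3LYP-D3(BJ)/def2-SVP raises the barrier, counted from the minimum at the reactant end of the path, by 8.0 kcal/mol, both in electronic energy in the gas phase.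

With the shifts in hand, you can take in the barriers themselves, in the same order of levels: on the geometries optimised at B3LYP-D3(BJ)/def2-SVP, the saddle point's and those of the minima on both sides, the barrier in electronic energy above the minimum at the reactant end of the path in the gas phase comes to 37.5 kcal/mol at B3LYP-D3(BJ)/def2-SVP, 37.7 kcal/mol at B3LYP/def2-SVP, 44.9 kcal/mol at M06-2X/def2-TZVP and 45.5 kcal/mol at ωB97M-V/def2-TZVP.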